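`CS(=O)(=O)[N:7]=[N+:6]=[N-:1].O=C1OC[CH:5]=[CH:4]1`

I need two new bonds, N7-C5 and N1-C4, in `CS(=O)(=O)[N:7]=[N+:6]=[N-:1].O=C1OC[CH:5]=[CH:4]1>>CS(=O)(=O)[N:7]1[N:6]=[N:1][C@@H:4]2C(=O)OC[C@H:5]12`. The step drawn here, read from left to right, is a 1,3-dipolar cycloaddition of an azide to an alkene. I read the azide from end to end. N7 bears the methanesulfonyl group, N6 stands in the middle, and N1 is the terminal nitrogen. Now the alkene. C4 carries the lactone carbonyl carbon, and C5 carries the ring methylene. The ring oxygen lies between that carbonyl carbon and that methylene, and the lactone ring has five atoms. N7 goes to C5 and N1 goes to C4, so N7, N6, N1, C4 and C5 close a second ring of five atoms. C5-C4 drops to a single bond. N7-N6 drops to a single bond. No bond breaks outright. C4 and C5 each keep one hydrogen, and each becomes a stereocentre in the product. Every atom of both molecules ends up in that one product.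

Now the questions. How high is the saddle point? From which zero do I count it? What becomes of the number when I keep the geometries and change the level? I fix one convention before I quote anything: unless the sentence names something else, read every energy as electronic energy at ωB97M-V/def2-TZVP on geometries from B3LYP-D3(BJ)/def2-SVP in the gas phase and every barrier as measured from the separated molecules. Read that way, the step carries a barrier that comes to 21.1 kcal/mol above the separated molecules, in electronic energy at ωB97M-V/def2-TZVP//B3LYP-D3(BJ)/def2-SVP in the gas phase.

Next, the zero. The two partners also form a complex, and that minimum stands at the reactant end of the path. I count from there now. The same saddle point then carries a barrier that comes to 30.1 kcal/mol above the complex of the two partners, in electronic energy at ωB97M-V/def2-TZVP//B3LYP-D3(BJ)/def2-SVP in the gas phase. How far apart do the two zeros lie? Counted from the complex of the two partners the barrier in electronic energy at B3LYP-D3(BJ)/def2-SVP in the gas phase is 12.7 kcal/mol higher than counted from the separated molecules. The depth of the complex is no sharp number here: in a double-zeta basis close partners borrow each other's basis functions, and that lowers both the complex and the transition state by a few kcal/mol against the separated molecules.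

Now I hold the geometries still and change only the level. Across the levels, the barrier in electronic energy above the separated molecules in the gas phase, always with the saddle point and the minima on both sides as optimised at B3LYP-D3(BJ)/def2-SVP, comes to 13.6 kcal/mol at B3LYP-D3(BJ)/def2-SVP, 19.1 kcal/mol at B3LYP-D3(BJ)/def2-TZVP, 17.7 kcal/mol at M06-2X/6-31G(d), 13.7 kcal/mol at PBE0-D3(BJ)/def2-SVP and 21.1 kcal/mol at ωB97M-V/def2-TZVP. I take each one in turn against the level of the geometries. To begin, set against B3LYP-D3(BJ)/def2-SVP, B3LYP-D3(BJ)/def2-TZVP//B3LYP-D3(BJ)/def2-SVP raises the barrier, counted from the separated molecules, by 5.5 kcal/mol; both barriers are in electronic energy in the gas phase. Next, set against B3LYP-D3(BJ)/def2-SVP, M06-2X/6-31G(d)//B3LYP-D3(BJ)/def2-SVP raises the barrier, counted from the separated molecules, by 4.1 kcal/mol; both barriers are in electronic energy in the gas phase. Then, set against B3LYP-D3(BJ)/def2-SVP, PBE0-D3(BJ)/def2-SVP//B3LYP-D3(BJ)/def2-SVP moves the barrier, counted from the separated molecules, by 0.1 kcal/mol: the two values count as about the same; both barriers are in electronic energy in the gas phase.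

That leaves the far end of the path. Where does the step lead? I note a -15.0 kcal/mol reaction energy between the minima at the two ends of the path, in electronic energy at ωB97M-V/def2-TZVP//B3LYP-D3(BJ)/def2-SVP in the gas phase. I also note a -9.8 kcal/mol reaction energy between the minima at the two ends of the path, in electronic energy at B3LYP-D3(BJ)/def2-SVP in the gas phase.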